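`C[Se:2]c1ccco1.Clc1ccc([C:6](=[O:9])[O:8][OH:1])cc1`

Se2 carries a methyl group and a furan ring, joined through the ring carbon next to the ring oxygen. In the peracid, O1 carries H1 and is bonded to O8. O8 sits on C6, which also holds the carbonyl oxygen O9 and a chlorophenyl ring. The step as drawn is `C[Se:2]c1ccco1.Clc1ccc([C:6](=[O:9])[O:8][OH:1])cc1>>C[Se@@:2](c1ccco1)=[O:1].Clc1ccc([C:6]([OH:9])=[O:8])cc1`.

As drawn, from left to right, this step is an oxidation of a selenide to the selenoxide by a peracid.

Which bonds must change? Se2-O1 and H1-O9 form, while O1-H1 and O1-O8 break. Within the acid fragment, O8-C6 rises to a double bond and C6-O9 drops to a single bond.

What might one expect from these structures alone? The forecaster reasoned that selenium should be a strong nucleophile and attack O1 readily. It expected the chlorophenyl group to lower the barrier by making the departing carboxylate a better leaving group. The forecaster judged that the transition state should be early because the step would be strongly exothermic and the nucleophile strong. The forecaster reasoned that the weak O1-O8 bond must stretch as selenium attacks. It expected the proton shift from O1 to O9 to lag, and O1-O8 to change earlier than O1-H1. The forecaster concluded that the path should run in two stages, with oxygen transfer first and proton shift second.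

Now to the calculation. Unless something else is named, an energy here is an electronic energy at B3LYP-D3(BJ)/def2-SVP in the gas phase, and a barrier is counted from the complex of the two partners. Bond orders are Wiberg bond orders in the IAO basis and charges are IAO charges.

How do Se2-O1 and O1-O8 stand at the opening of the stretch? 1% into the stretch of the path in which the bonds change, the electronic energy at B3LYP-D3(BJ)/def2-SVP in the gas phase stands at 8.9 kcal/mol above the complex of the two partners; Se2-O1 is 2.64 Å long (bond order 0.08), H1-O9 is 1.80 Å long (0.09), O1-H1 is 0.99 Å long (0.76), O1-O8 is 1.46 Å long (0.91).

Where does the transition state lie? The transition state comes at 36% of the stretch of the path in which the bonds change. The blind forecast that the transition state would be early holds: judged by how far the bond changes have come at the transition state, 23% on average (under 40% early, over 60% late), the transition state is early; the per cent of the stretch says where it lies on the way, which is another measure.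

How high is the barrier? The calculation gives a barrier of 21.5 kcal/mol in electronic energy above the complex of the two partners at ωB97M-V/def2-TZVP//B3LYP-D3(BJ)/def2-SVP in the gas phase. Beside it stands a barrier of 13.9 kcal/mol in electronic energy above the complex of the two partners at B3LYP-D3(BJ)/def2-SVP in the gas phase. The blind forecast of 9.0 kcal/mol for the barrier in electronic energy above the complex of the two partners at B3LYP-D3(BJ)/def2-SVP in the gas phase was 4.9 kcal/mol too low.

Do the bonds change together or one after the other? The blind forecast that O1-O8 would change before O1-H1 along the path holds: along the path O1-H1 lags behind O1-O8. H1 passes from O1 to O9 in the same step. Along the path H1-O9 and O1-H1 change together, and O1-H1 reaches half of its change at 91% of the stretch of the path in which the bonds change. For the peroxide bond, O1-O8 reaches half of its change at 41% of that stretch.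

What shape does the path have? The blind forecast that the path would run in two stages does not hold: the path has a single stage.

Now look again at Se2-O1 and O1-O8. 51% into the stretch of the path in which the bonds change, the electronic energy at B3LYP-D3(BJ)/def2-SVP in the gas phase stands at 12.6 kcal/mol above the complex of the two partners; Se2-O1 is 2.12 Å long (bond order 0.57), H1-O9 is 1.69 Å long (0.14), O1-H1 is 1.01 Å long (0.72), O1-O8 is 1.94 Å long (0.37).

At 51% of that stretch the path is not yet at its end: the energy there lies 47.2 kcal/mol above the minimum at the product end of the path. The calculation gives a -34.6 kcal/mol reaction energy in electronic energy between the minima at the two ends of the path at B3LYP-D3(BJ)/def2-SVP in the gas phase.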